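`O=C(C(F)(F)F)/[CH:1]=[CH:3]/[O:6][CH2:4][C:8]#[CH:7]`

A trifluoroacetyl group sits on C1, an ether oxygen sits on C3, a methylene links that oxygen to an alkyne, and the alkyne ends in a carbon bearing one hydrogen: `O=C(C(F)(F)F)/[CH:1]=[CH:3]/[O:6][CH2:4][C:8]#[CH:7]>>O=C(C(F)(F)F)[C@@H:1]([CH:7]=[C:8]=[CH2:4])[CH:3]=[O:6]`.

As drawn, from left to right, this step is a propargyl Claisen-type [3,3]-sigmatropic rearrangement to an allene.

Start with the reactant. It is an open chain with no ring in it. At one end stands the ketone carbonyl, whose carbon carries the trifluoromethyl group on one side and C1 on the other. C1 has one hydrogen and is double-bonded to C3. C3 also has one hydrogen, and it is bonded to O6. O6 is the ether oxygen, and its second bond goes to C4, a methylene carbon with two hydrogens. C4 is joined to C8, and C8 carries a triple bond to C7, which closes the chain with its one hydrogen. C4, C8 and C7 bear nothing beyond hydrogen and the chain itself. The trifluoroacetyl group is the one substituent on the reacting atoms that stands outside the chain.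

Now the bonds. One new bond forms and one breaks. C1-C7 forms, joining the alkene carbon that bears the ketone to the end carbon of the alkyne. O6-C4 breaks, cutting the ether link between the oxygen and the methylene. The other four bonds change order as the drawing demands. C3-O6 rises to a double bond, and C3 with its hydrogen becomes an aldehyde carbon. C1-C3 drops to a single bond. C4-C8 rises to a double bond, and C8-C7 goes from triple to double. That leaves C7, C8 and C4 as an allene with C4 as its methylene end.

In the product, C1 is a stereocentre as drawn. It carries one hydrogen, the trifluoroacetyl group, the aldehyde carbon C3 and the allene through C7. The three-carbon unit has been turned end for end: it was held to oxygen through C4, and it is now held to carbon through C7. At the saddle point the reacting atoms C1, C3, O6, C4, C8 and C7 form a ring of six atoms.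

At B3LYP-D3(BJ)/def2-SVP in the gas phase: electronic energies, counted from the minimum at the reactant end of the path; a bond's progress is the share made of its change in Wiberg bond order between the path's two ends. 30.3 kcal/mol is the barrier, -12.6 kcal/mol the reaction energy. The saddle point in numbers: C1-C7 2.25 Å (bond order 0.30) and O6-C4 1.90 Å (bond order 0.43).

42%: so far, on the mean, the two forming and breaking bonds have come at the saddle point; over 150 steps of the class, computed alike, the median is 39%, and the middle eight tenths run from 32% to 40%: this step lies over the upper end of that span. Cut in two at their median reaction energy, -23.1 kcal/mol, these steps part so: the more downhill half has its saddle points at a median of 37%, the other half at 40%: in this class the bonds have come less far at the saddle points of the more downhill steps; this step is of the less downhill half. Three classes computed alike, in the order of their median reaction energies, each with that median and with the median of how far the bonds have come at its saddle points: 97 steps of the kind a 1,3-dipolar cycloaddition of a carbonyl oxide to an alkene: -52.6 kcal/mol, 21%; this step's own class, 150 steps: -23.1 kcal/mol, 39%; 75 steps of the kind a selenoxide syn elimination: -6.6 kcal/mol, 46%. Eight of ten or more of the steps of this step's class keep within 7 points of its median; allow for as much on a next step of the class; less far the more downhill that next step is.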